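On seeing `COC[N:5]=[N+:2]=[N-:4].c1coc([C:8]#[CH:7])n1>>COC[n:5]1[n:2][n:4][c:8](-c2ncco2)[cH:7]1`, what comes to mind? The forecaster thought of the oxazole ring on C8 and judged it a modest acceptor. It reasoned that this ring should lower the empty orbital of the alkyne and should draw that orbital toward the terminal carbon C7.

As drawn, from left to right, this step is a 1,3-dipolar cycloaddition of an azide to an alkyne.

Partner A is `COC[N:5]=[N+:2]=[N-:4]`, which bears N2, N4 and N5, and partner B is `[CH:7]#[C:8]c1ncco1`, which bears C7 and C8. Partner A carries a methoxymethyl group on N5, and N4 is its free terminal nitrogen. Partner B carries the oxazole ring on C8, and C7 is the terminal alkyne carbon with its hydrogen. As drawn, the new bonds N5-C7 and N4-C8 close a ring of five atoms, and the methoxymethyl group and the oxazole ring stay in place on that ring.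

Which of the two forming bonds should be the shorter at the transition state? The forecaster reasoned that the nucleophilic end of such an azide should be N5. It expected C8 to be the less receptive of the two alkyne carbons. The forecaster concluded that N5-C7 should be the shorter bond at the transition state and N4-C8 the longer one.

How high should the climb be? The forecaster argued that the azide must bend and that both partners must give up some linearity. It reasoned that the oxazole ring should ease the climb somewhat against a plain alkyl alkyne. The forecaster judged the height from these two considerations.

What should the transition state look like? The forecaster reasoned that both forming bonds should stay well short of complete there. It judged that an energy-releasing ring closure should go with an early transition state.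

Now the calculation. Along the path the bonds change in one stage. Its saddle point has a single imaginary frequency of 399i cm-1, and there the reacting atoms form a ring of five atoms. Of the stretching of the two forming bonds in the imaginary mode, N5-C7 makes up 46%.

Take the bond at the methoxymethyl end. The optimised structure has an N5-C7 distance of 2.12 Å at the transition state. The forecast of 2.15 Å for N5-C7 was 0.03 Å too long, which counts as a hit.

On the oxazole side stands an N4-C8 distance of 2.30 Å. The forecast of 2.28 Å for N4-C8 was 0.02 Å too short, which counts as a hit. For scale, the closed ring has an N5-C7 distance of 1.36 Å at the product end of the path and an N4-C8 distance of 1.37 Å.

What of the bonding itself at that point? Here by bond order is meant the Wiberg bond order in the IAO basis, by charge the IAO charge, at B3LYP-D3(BJ)/def2-SVP. The forming pair shows an N5-C7 bond order of 0.31 at the transition state and an N4-C8 bond order of 0.25. Within the partners the calculation has an N5-N2 bond order of 1.43, an N2-N4 bond order of 2.19 and a C7-C8 bond order of 2.47. N5-C7 has covered 24% of the way to its product bond order, and N4-C8 has covered 19% of the way to its product bond order. On average the two forming bonds stand at 22% of their change in bond order. N5-C7 and N4-C8 are about equally far along at the transition state. The blind forecast that the transition state would be early holds: this is an early transition state.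

What remains is the cost. Throughout, the level is ωB97M-V/def2-TZVP//B3LYP-D3(BJ)/def2-SVP in the gas phase and the energies are given in electronic energy, unless something else is named; a barrier is counted from the complex of the two partners. The bill for reshaping opens with 16.0 kcal/mol of electronic energy to distort partner A into its transition-state shape at B3LYP-D3(BJ)/def2-SVP in the gas phase. Next comes 9.0 kcal/mol of electronic energy to distort partner B into its transition-state shape at B3LYP-D3(BJ)/def2-SVP in the gas phase. Set against these stands an electronic interaction energy of -11.9 kcal/mol between the two distorted partners at the transition state at B3LYP-D3(BJ)/def2-SVP in the gas phase. Across the whole step the calculation gives a reaction energy in electronic energy between the minima at the two ends of the path at ωB97M-V/def2-TZVP//B3LYP-D3(BJ)/def2-SVP in the gas phase that comes to -72.3 kcal/mol.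

Of the barriers, one figure is a barrier of 13.2 kcal/mol in electronic energy above the separated molecules at B3LYP-D3(BJ)/def2-SVP in the gas phase. The climb that settles the question is a barrier of 22.4 kcal/mol in electronic energy above the complex of the two partners at ωB97M-V/def2-TZVP//B3LYP-D3(BJ)/def2-SVP in the gas phase. The blind forecast of 20.5 kcal/mol for the barrier in electronic energy above the complex of the two partners at ωB97M-V/def2-TZVP//B3LYP-D3(BJ)/def2-SVP in the gas phase was 1.9 kcal/mol too low, which counts as a hit.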